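At the reactant end of the path the two partners are `C#[N+][CH2-]` and `C#CCc1ncco1`, each with its bonds as drawn. Written out with labels on the reacting atoms, the step is `[CH:5]#[N+:2][CH2-:9].c1coc(C[C:7]#[CH:6])n1>>c1coc(C[C:7]2=[CH:6][CH:5]=[N:2][CH2:9]2)n1`. As drawn, from left to right, this step is a 1,3-dipolar cycloaddition of a nitrile ylide to an alkyne.

Start with the three-atom chain. C5 at one end carries a hydrogen and is triply bonded to N2, N2 bears the formal positive charge, and C9 at the other end is a methylene carbon with the formal negative charge. The other partner is a terminal alkyne. C6 is its end carbon, with a hydrogen, and C7 is the inner alkyne carbon, which carries a methylene link to a ring. That ring holds one oxygen and one nitrogen among its five atoms, and it comes through the drawing unchanged.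

Two bonds form in the drawing. C5-C6 joins the end carbon of the alkyne to the hydrogen-bearing end of the chain, and C9-C7 joins the methylene end to the inner alkyne carbon. C6-C7 is a triple bond in the alkyne and is drawn double in the product, and N2-C5 likewise goes from triple to double. The new ring of the product runs N2, C5, C6, C7, C9 and back to N2. No hydrogen moves in the drawing: C5, C6 and C9 keep theirs, and C7 has none. Nothing leaves either, since every atom of the two partners ends up in the product.

A chemist planning this step wants a few plain answers, so now to the calculation. The setting, unless another is named: electronic energy, B3LYP-D3(BJ)/def2-SVP, the gas phase, with a barrier measured from the complex of the two partners. The bond orders are of Wiberg's kind, in the IAO basis.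

Where does the transition state lie? The transition state is reached at 26% of the stretch of the path in which the bonds change.

How high is that top? The barrier comes to a 12.0 kcal/mol barrier above the complex of the two partners, in electronic energy at B3LYP-D3(BJ)/def2-SVP in the gas phase. Beside it stands a 13.1 kcal/mol barrier above the complex of the two partners, in electronic energy at ωB97M-V/def2-TZVP//B3LYP-D3(BJ)/def2-SVP in the gas phase.

How far have C5-C6 and C9-C7 come at the transition state? At the transition state the two forming bonds stand, on average, at 20% of their change in bond order; under 40% counts as early and over 60% as late, so it is early; the per cent of the stretch measures something else, the place on the way.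

Turn now to the atoms of the two new bonds, C5-C6 and C9-C7, on the way down the path, where the point at 49% of the stretch of the path in which the bonds change has an electronic energy at B3LYP-D3(BJ)/def2-SVP in the gas phase of 1.0 kcal/mol above the complex of the two partners, with 2.18 Å for C5-C6 (bond order 0.55), 2.17 Å for C9-C7 (0.54). Back to C5-C6 and C9-C7, where the point at 96% of that stretch has an energy of -74.1 kcal/mol, with 1.63 Å for C5-C6 (bond order 1.01), 1.63 Å for C9-C7 (0.96).

From the point at 96% of that stretch the energy has 13.9 kcal/mol yet to fall to the minimum at the product end of the path. The step comes out at a -88.0 kcal/mol reaction energy between the minima at the two ends of the path, in electronic energy at B3LYP-D3(BJ)/def2-SVP in the gas phase.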